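Which bonds have to be made and which broken in `C[C:6](/[CH:2]=[CH:9]/c1cccc(C#N)c1)=[N+:4]=[N-:1]>>C[C:6]1=[CH:2][C@@H:9](c2cccc(C#N)c2)[N:1]=[N:4]1`? C9-N1 forms, and the product holds a five-membered ring of C6, C2, C9, N1 and N4. C2-C6 rises to a double bond, and C9-C2 and C6-N4 drop to single bonds. Nothing in the drawing breaks outright: no atom leaves, and the methyl group on C6 and the aryl ring with its cyano group on C9 both stay where they are. As drawn, from left to right, this step is a 1,5-electrocyclisation of a vinyldiazo compound to a 3H-pyrazole.

A sceptic wants to know what this step costs, and at which level that cost is stated. The saddle point and the minima on both sides were optimised at B3LYP-D3(BJ)/def2-SVP, and every other level named below is a single point on those structures. Three things have to be asked. How high is the barrier at the level of the geometries? What is the reaction energy between the two ends? And how far do those numbers differ from level to level? Unless something else is named, barriers are counted from the minimum at the reactant end of the path and given in electronic energy, in the gas phase, at B3LYP-D3(BJ)/def2-SVP.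

For the step as drawn, the calculation arrives at a barrier of 22.3 kcal/mol at B3LYP-D3(BJ)/def2-SVP in the gas phase, in electronic energy, above the minimum at the reactant end of the path. The two ends of the path carry a -2.0 kcal/mol reaction energy at B3LYP-D3(BJ)/def2-SVP in the gas phase, in electronic energy, between the minima at the two ends of the path.

That is one level, and one level answers nothing about the others. What does B3LYP/def2-SVP give on these structures? Its barrier comes out as a barrier of 23.2 kcal/mol at B3LYP/def2-SVP//B3LYP-D3(BJ)/def2-SVP in the gas phase, in electronic energy, above the minimum at the reactant end of the path. For the two ends it has a -0.8 kcal/mol reaction energy at B3LYP/def2-SVP//B3LYP-D3(BJ)/def2-SVP in the gas phase, in electronic energy, between the minima at the two ends of the path. How great is the shift in the barrier? From B3LYP-D3(BJ)/def2-SVP to B3LYP/def2-SVP//B3LYP-D3(BJ)/def2-SVP the barrier, counted from the minimum at the reactant end of the path, moves by 0.9 kcal/mol: the two values count as about the same; both barriers are in electronic energy in the gas phase.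

The next name to check is PBE0-D3(BJ)/def2-TZVP. Here the saddle point stands at a barrier of 21.6 kcal/mol at PBE0-D3(BJ)/def2-TZVP//B3LYP-D3(BJ)/def2-SVP in the gas phase, in electronic energy, above the minimum at the reactant end of the path. The ends of the path come with a -8.0 kcal/mol reaction energy at PBE0-D3(BJ)/def2-TZVP//B3LYP-D3(BJ)/def2-SVP in the gas phase, in electronic energy, between the minima at the two ends of the path. Again the shift has to be stated: from B3LYP-D3(BJ)/def2-SVP to PBE0-D3(BJ)/def2-TZVP//B3LYP-D3(BJ)/def2-SVP the barrier, counted from the minimum at the reactant end of the path, moves by 0.7 kcal/mol: the two values count as about the same; both barriers are in electronic energy in the gas phase.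

What of ωB97M-V/def2-TZVP, on the same basis set as the level just named? The calculation yields a barrier of 22.6 kcal/mol at ωB97M-V/def2-TZVP//B3LYP-D3(BJ)/def2-SVP in the gas phase, in electronic energy, above the minimum at the reactant end of the path. Beside it stands a -12.4 kcal/mol reaction energy at ωB97M-V/def2-TZVP//B3LYP-D3(BJ)/def2-SVP in the gas phase, in electronic energy, between the minima at the two ends of the path. From B3LYP-D3(BJ)/def2-SVP to ωB97M-V/def2-TZVP//B3LYP-D3(BJ)/def2-SVP the barrier, counted from the minimum at the reactant end of the path, moves by 0.3 kcal/mol: the two values count as about the same; both barriers are in electronic energy in the gas phase.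

One name is left to examine, ωB97X-D/6-311+G(d,p). This level delivers a barrier of 23.2 kcal/mol at ωB97X-D/6-311+G(d,p)//B3LYP-D3(BJ)/def2-SVP in the gas phase, in electronic energy, above the minimum at the reactant end of the path. Its figure for the two ends is a -10.7 kcal/mol reaction energy at ωB97X-D/6-311+G(d,p)//B3LYP-D3(BJ)/def2-SVP in the gas phase, in electronic energy, between the minima at the two ends of the path. The last shift to ask for is that of this barrier: from B3LYP-D3(BJ)/def2-SVP to ωB97X-D/6-311+G(d,p)//B3LYP-D3(BJ)/def2-SVP the barrier, counted from the minimum at the reactant end of the path, moves by 0.9 kcal/mol: the two values count as about the same; both barriers are in electronic energy in the gas phase.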